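`C[C@@H:6]1[CH:8]=[C:9](c2ccc(Br)cc2)[CH2:5][C:7]1=[O:1]>>C/[CH:6]=[CH:8]/[C:9](c1ccc(Br)cc1)=[CH2:5].[C-:7]#[O+:1]`

`C[C@H:6]1[CH:8]=[C:9](C=O)[CH2:5][C:7]1=[O:1]>>C/[CH:6]=[CH:8]/[C:9](C=O)=[CH2:5].[C-:7]#[O+:1]`

The two reactions drawn here belong to one class: read from left to right, each is a cheletropic loss of carbon monoxide from a cyclic ketone to a diene.

The single change between the two structures is the group on C9: a 4-bromophenyl ring in the 4-bromophenyl member, a formyl group in the formyl member. Each reactant is a five-membered ring ketone. C7 carries the carbonyl oxygen O1 and is bonded to C5 and C6; C5 is the ring methylene, C6 bears the methyl group, and C8 and C9 share the ring double bond. In both members C6-C7 and C5-C7 break, and no bond is drawn as forming. C6-C8 rises to a double bond, C9-C5 rises to a double bond, C7-O1 rises to a triple bond, and C8-C9 drops to a single bond. The changed group therefore stands on an atom that neither gains nor loses a single bond to a neighbour: C9 is next to C5, one end of a breaking bond, and it is part of the double-bond shift. The products are carbon monoxide, made of C7 and O1, and an open-chain diene with C5 as its methylene end, the methyl group on C6 at the other end, and the varied group still on C9.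

At 1.0 kcal/mol or less a gap counts as too close to call; the barriers are told at B3LYP-D3(BJ)/def2-SVP, in the gas phase, all of them; both members' barriers are counted from the reactant at its lowest located minimum; both kinds of energy rest on the geometries computed at B3LYP-D3(BJ)/def2-SVP, and the harmonic frequencies are computed there too; to get the zero-point-corrected energy, the harmonic vibrations' zero-point energy is added to the electronic energy.

In electronic energy the barrier is 52.9 kcal/mol for the 4-bromophenyl member and 49.6 kcal/mol for the formyl member: the two lie 3.3 kcal/mol apart, and the formyl member has the lower barrier.

In the zero-point-corrected energy one finds a barrier of 50.2 kcal/mol for the 4-bromophenyl member and of 47.0 kcal/mol for the formyl member: the formyl member has the lower one, by 3.2 kcal/mol.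

From electronic energy to the zero-point-corrected energy the 4-bromophenyl member's barrier moves by -2.7 kcal/mol and the formyl member's by -2.6 kcal/mol; with its sign, as the formyl member's barrier less the 4-bromophenyl member's, the gap reads -3.3 kcal/mol and then -3.2 kcal/mol: a move of 0.1 kcal/mol.

Over 320 counted pairs, made of 264 reactions of this class, the median size of a barrier's move is 2.6 kcal/mol, that of a gap's move 0.1 kcal/mol; 0.2 kcal/mol or less holds for eight of ten gaps; 131 of the pairs have a gap that is called in electronic energy: in the zero-point-corrected energy the order is kept in 125 of these, turned round in none and too close to call in 6; this pair is one of those counted.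

When a further pair of the class is taken up, the estimate of the gap in the zero-point-corrected energy is the gap in electronic energy, to within 0.2 kcal/mol in eight cases of ten; a single barrier is another matter: its median move, 2.6 kcal/mol, is at least twice the gap's, 0.1 kcal/mol; these numbers are on the change of the kind of energy alone, not on how true the harmonic treatment is.

This pair's gap moves by 0.1 kcal/mol, within the 0.2 kcal/mol that eight of ten keep; and the order stands: the lower barrier is the formyl member's in electronic energy and in the zero-point-corrected energy.

How often such an estimate holds was counted on some computed cases of the class; for further cases it may hold less often.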